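`COC(=O)C[C:7]1=[C:6](C(F)(F)F)[N:1](C)[C:8](=[O:3])[C:2]1=O`

Two bonds have to break, N1-C8 and C8-C2, in `COC(=O)C[C:7]1=[C:6](C(F)(F)F)[N:1](C)[C:8](=[O:3])[C:2]1=O>>COC(=O)C[C:7](/[C:6](C(F)(F)F)=[N:1]/C)=[C:2]=O.[C-:8]#[O+:3]`. The step drawn here, read from left to right, is a loss of carbon monoxide from a pyrrole-2,3-dione to an imidoylketene. The reactant `COC(=O)C[C:7]1=[C:6](C(F)(F)F)[N:1](C)[C:8](=[O:3])[C:2]1=O` is a five-membered ring of N1, C8, C2, C7 and C6. C8 is a carbonyl carbon, double-bonded to O3 and singly bonded to N1 and C2. C2 is a carbonyl carbon as well, bonded to C7 on its other side, so the ring holds two neighbouring carbonyl groups. N1 carries a methyl group, and its remaining ring partner is C6. C6 carries a trifluoromethyl group and is double-bonded to C7. C7 carries a methylene group, which bears a methyl ester. C8 and O3 depart as `[C-:8]#[O+:3]`, drawn with a triple bond between them, a formal negative charge on C8 and a formal positive charge on O3. Each of the two products is neutral overall, and those two formal charges are the only ones in the drawing. What remains is the open chain `C/[N:1]=[C:6](/[C:7](=[C:2]=O)CC(=O)OC)C(F)(F)F`. In it, N1-C6 rises to a double bond, and the methyl group is the other partner of N1. C7-C6 drops to a single bond. C2-C7 rises to a double bond, and C2 is left with two double bonds, one to C7 and one to its oxygen. The structures are the gas-phase ones throughout, and a solvent model is laid on them in single-point calculations; the level is B3LYP-D3(BJ)/def2-SVP throughout, and the kind of energy is electronic; barriers are heights above the reactant at its lowest located minimum. The barrier of this step is 54.4 kcal/mol in a conductor-like polarizable continuum model of acetonitrile, 56.0 kcal/mol in the SMD (solvation model based on density) continuum model of acetonitrile; the shift with the change of model is +1.6 kcal/mol. Among the steps counted for the class, 245 in all, the median of the shifts is +1.6 kcal/mol, and +1.3 kcal/mol to +1.9 kcal/mol is the span of eight in ten; this step belongs to those counted and lies within that span. If a further step of this class is in question, add 1.6 kcal/mol to the value in the conductor-like model of acetonitrile, and the result estimates that step's barrier in the SMD model of acetonitrile; that estimate has a margin of 0.3 kcal/mol, the span's greatest distance from the median; no error of a continuum model is in that margin, only the spread of the shift. Put to this step, the rule gives 54.4 kcal/mol plus 1.6 kcal/mol, or 56.0 kcal/mol: to the tenth the barrier computed in the SMD model of acetonitrile; the barrier in the conductor-like model of acetonitrile, left as it is, lies 1.6 kcal/mol from the value computed in the SMD model of acetonitrile.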